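What barrier does the step `N#Cc1cccc([N:3]=[N+:8]=[N-:2])c1.C/[CH:1]=[CH:5]\[N+](=O)[O-]>>C[C@H:1]1[N:3](c2cccc(C#N)c2)[N:8]=[N:2][C@H:5]1[N+](=O)[O-]` face, and what do its transition state and its two new bonds look like?

Seeing the two structures, the forecaster reasoned that the nitro group would make the alkene strongly electron-poor. The low-lying empty orbital should then carry its largest coefficient on C1, the carbon beta to the nitro group. The forecaster pictured the azide as the part that supplies three atoms and the alkene as the part that supplies two. The substituted nitrogen N3 should be the nucleophilic end of the azide, with its lone-pair character dominating the filled orbital. The forecaster concluded that N3-C1 would lead and be the shorter bond at the transition state. It reasoned that N2-C5 would lag and be the longer bond, with C5 next to the nitro group and N2 the more electrophilic end of the dipole. The forecaster argued that the barrier would arise from the distortion needed to bend the linear azide, and that a good electronic match would work against it. The forecaster expected an early transition state, given the reasonable exothermicity of making two sigma bonds from a pi bond and a dipole.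

The step drawn here, read from left to right, is a 1,3-dipolar cycloaddition of an azide to an alkene.

Partner A is `N#Cc1cccc([N:3]=[N+:8]=[N-:2])c1`, which bears N2, N3 and N8, and partner B is `C/[CH:1]=[CH:5]\[N+](=O)[O-]`, which bears C1 and C5.

The drawing settles the connections. N3 carries the aryl ring with its cyano group, N8 is the central nitrogen and N2 is the terminal one. C1 bears the methyl group and C5 bears the nitro group. N3-C1 and N2-C5 form, and they close a five-membered ring of N3, N8, N2, C5 and C1. N3-N8 and C1-C5 each drop to a single bond. The aryl ring stays outside the new ring, joined to it through N3, and the methyl and nitro groups end up on neighbouring ring carbons.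

How far apart are the reacting atoms at the transition state? The optimised structure has an N3-C1 distance of 2.11 Å at the transition state; the forecast of 2.10 Å for N3-C1 proved 0.01 Å too short, which counts as a hit. The bond at the terminal nitrogen shows an N2-C5 distance of 2.12 Å. The forecast of 2.40 Å for N2-C5 proved 0.28 Å too long. For comparison, the finished ring carries an N3-C1 distance of 1.47 Å at the product end of the path and an N2-C5 distance of 1.46 Å.

How far have the bonds come at that point? Charges are IAO charges and bond orders are Wiberg bond orders in the IAO basis, at B3LYP-D3(BJ)/def2-SVP. The bond order of N3-C1 at the transition state, 0.35, and that of N2-C5, 0.36, are about the same. Around the ring, the bonds of the two starting molecules stand at N3-N8 with a bond order of 1.37 at the transition state, C1-C5 with a bond order of 1.44 and N8-N2 with a bond order of 2.12. Along the path the bonds change in one stage, and along the path N3-C1 and N2-C5 change together. At the transition state, N3-C1 and N2-C5 are about equally far along. N3-C1 has made 37% of its change in bond order at the transition state, and N2-C5 has made 36% of its change in bond order. The two forming bonds have made 37% of their change in bond order on average.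

Where on the path does that place the saddle point? The blind forecast that the transition state would be early holds: the transition state is early.

The energy of the step comes next. Energies are given in electronic energy at ωB97M-V/def2-TZVP//B3LYP-D3(BJ)/def2-SVP in the gas phase and a barrier is counted from the separated molecules, unless something else is named.

What do the frontier orbitals of the separate molecules look like? Partner A has the HOMO of partner A at -7.0 eV at B3LYP-D3(BJ)/def2-SVP and the LUMO of partner A at -2.0 eV at B3LYP-D3(BJ)/def2-SVP. Partner B has the HOMO of partner B at -8.0 eV at B3LYP-D3(BJ)/def2-SVP and the LUMO of partner B at -2.5 eV at B3LYP-D3(BJ)/def2-SVP. The gap from the HOMO of partner A to the LUMO of partner B at B3LYP-D3(BJ)/def2-SVP, 4.5 eV, is smaller than the gap from the HOMO of partner B to the LUMO of partner A at B3LYP-D3(BJ)/def2-SVP, 5.9 eV.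

What does each partner pay to reach the geometry of the saddle point? Partner A needs 21.7 kcal/mol of electronic energy to distort partner A into its transition-state shape at B3LYP-D3(BJ)/def2-SVP in the gas phase. Partner B needs 8.9 kcal/mol of electronic energy to distort partner B into its transition-state shape at B3LYP-D3(BJ)/def2-SVP in the gas phase. The two distorted molecules then meet with an electronic interaction energy of -18.2 kcal/mol between the two distorted partners at the transition state at B3LYP-D3(BJ)/def2-SVP in the gas phase.

The whole step ends with a reaction energy of -28.6 kcal/mol in electronic energy between the separate, relaxed molecules of the two sides at ωB97M-V/def2-TZVP//B3LYP-D3(BJ)/def2-SVP in the gas phase.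

What is the height of the barrier? The calculation first offers a 12.5 kcal/mol barrier in electronic energy above the separated molecules at B3LYP-D3(BJ)/def2-SVP in the gas phase. The answer to the question is a 17.8 kcal/mol barrier in electronic energy above the separated molecules at ωB97M-V/def2-TZVP//B3LYP-D3(BJ)/def2-SVP in the gas phase. On that figure, the blind forecast of 18.0 kcal/mol for the barrier in electronic energy above the separated molecules at ωB97M-V/def2-TZVP//B3LYP-D3(BJ)/def2-SVP in the gas phase proved 0.2 kcal/mol too high, which counts as a hit.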